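To the forecaster, the first thing in `CC(C)(C)[C:9]#[N+:8][CH2-:3].CO[C:6]#[CH:2]>>CO[C:6]1=[CH:2][CH2:3][N:8]=[C:9]1C(C)(C)C` was the methylene end C3, which was expected to carry the charge and, probably mistakenly, the frontier-orbital density; the HOMO of such a nitrile ylide is usually largest on the nitrile carbon, C9. The forecaster reasoned that the methoxy group on C6 would push density onto C2. It reasoned, mistakenly, that C2 would offer the larger empty-orbital coefficient; the methoxy donor instead makes C2 the nucleophilic end, with the larger filled-orbital coefficient. On the forecaster's premises, C3 was expected to reach toward C2 as the main interaction. The forecaster expected C3-C2 to be the shorter contact at the transition state, with C9-C6 trailing it. It reasoned that the tert-butyl group on C9 would discourage approach to the methoxy-bearing carbon. The forecaster judged both molecules electron-rich and expected an orbital match of moderate quality. It reasoned that an entropic cost of association would come on top of the electronic barrier. The forecaster inferred that long bonds and triple bonds little bent would mark an early transition state.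

The step drawn here, read from left to right, is a 1,3-dipolar cycloaddition of a nitrile ylide to an alkyne. Partner A is `[CH2-:3][N+:8]#[C:9]C(C)(C)C`, which bears C3, N8 and C9, and partner B is `[CH:2]#[C:6]OC`, which bears C2 and C6. In the drawing, C9-C6 forms and C3-C2 forms, and no bond is marked as breaking. The product is a five-membered ring with the methoxy group and the tert-butyl group on neighbouring carbons. Its nitrogen is bonded to the methylene carbon and to the carbon bearing the tert-butyl group. Three questions remain for the calculation: how long the forming bonds are, where the saddle point lies and how high the barrier stands.

Between the two ends of the step, the path has a single stage. The optimised saddle point has C9-C6 measuring 2.33 Å at the transition state. The forecast of 2.55 Å for C9-C6 proved 0.22 Å too long. The other forming bond appears with C3-C2 measuring 2.78 Å. The forecast of 2.22 Å for C3-C2 proved 0.56 Å too short. The finished ring holds C9-C6 measuring 1.49 Å at the product end of the path and C3-C2 measuring 1.50 Å.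

Lengths are one measure of the saddle point, and electron counts are another. For these, charges are IAO charges and bond orders are Wiberg bond orders in the IAO basis, at B3LYP-D3(BJ)/def2-SVP. The calculation assigns a C9-C6 bond order of 0.21 at the transition state and a C3-C2 bond order of 0.15. Inside the partners stand a C6-C2 bond order of 2.58 and a C3-N8 bond order of 1.50. The two forming bonds have made 17% of their change in bond order on average. The same structure has a synchronicity of 0.86 at the transition state. As for where the saddle point lies on the path, the blind forecast that the transition state would be early holds: the saddle point is early.

Charge is the next question. Between the two molecules, partner A has given up 0.15 e of charge at the transition state, and partner B has taken up 0.15 e of charge at the transition state. The frontier levels of the separate molecules come next. Partner A has the HOMO of partner A at -5.3 eV at B3LYP-D3(BJ)/def2-SVP and the LUMO of partner A at -0.2 eV at B3LYP-D3(BJ)/def2-SVP. Partner B has the HOMO of partner B at -6.6 eV at B3LYP-D3(BJ)/def2-SVP and the LUMO of partner B at 1.3 eV at B3LYP-D3(BJ)/def2-SVP. Read across the two molecules, the gap from the HOMO of partner A to the LUMO of partner B at B3LYP-D3(BJ)/def2-SVP, 6.6 eV, and the gap from the HOMO of partner B to the LUMO of partner A at B3LYP-D3(BJ)/def2-SVP, 6.5 eV, are about the same.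

The energies come last. Energies are given in free energy (low modes after Grimme, 1 M) at ωB97M-V/def2-TZVP//B3LYP-D3(BJ)/def2-SVP in the gas phase and a barrier is counted from the separated molecules, unless something else is named. Reaching the saddle point takes 6.9 kcal/mol of electronic energy to distort partner A into its transition-state shape at B3LYP-D3(BJ)/def2-SVP in the gas phase. It also takes 7.2 kcal/mol of electronic energy to distort partner B into its transition-state shape at B3LYP-D3(BJ)/def2-SVP in the gas phase. Against these stands an electronic interaction energy of -11.4 kcal/mol between the two distorted partners at the transition state at B3LYP-D3(BJ)/def2-SVP in the gas phase. The electronic climb appears as a 2.6 kcal/mol barrier at B3LYP-D3(BJ)/def2-SVP in the gas phase, in electronic energy, above the separated molecules. The ring closure as a whole carries a -87.9 kcal/mol reaction energy at ωB97M-V/def2-TZVP//B3LYP-D3(BJ)/def2-SVP in the gas phase, in free energy (low modes after Grimme, 1 M), between the separate, relaxed molecules of the two sides. On the geometries optimised at B3LYP-D3(BJ)/def2-SVP, the saddle point's and those of the minima on both sides, the barrier in free energy (low modes after Grimme, 1 M) above the separated molecules in the gas phase comes to 14.4 kcal/mol at B3LYP-D3(BJ)/def2-SVP, 13.2 kcal/mol at B3LYP-D3(BJ)/6-31G(d), 16.7 kcal/mol at B3LYP-D3(BJ)/def2-TZVP, 13.8 kcal/mol at PBE0-D3(BJ)/def2-SVP and 17.3 kcal/mol at ωB97M-V/def2-TZVP. The blind forecast of 20.0 kcal/mol for the barrier in free energy (low modes after Grimme, 1 M) above the separated molecules at ωB97M-V/def2-TZVP//B3LYP-D3(BJ)/def2-SVP in the gas phase proved 2.7 kcal/mol too high.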